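`O=[N+]([O-])c1cccc(/[N:5]=[CH:4]/[O:8][c:1]2ccccc2)c1>>O=[N+]([O-])c1cccc([N:5]([CH:4]=[O:8])[c:1]2ccccc2)c1`

`Fc1ccccc1/[N:5]=[CH:4]/[O:8][c:1]1ccccc1>>Fc1ccccc1[N:5]([CH:4]=[O:8])[c:1]1ccccc1`

Read from left to right, both reactions drawn here are of one class: each is a Chapman rearrangement.

Both reactions share one core: C4 carries one hydrogen, stands double-bonded to N5 and is singly bonded to O8, and O8 is bonded to C1 of an unsubstituted phenyl ring. Each reactant is therefore a formimidate with an aryl group on its nitrogen. In both reactions, in the same step, the C1-N5 bond forms and the C1-O8 bond breaks, so the phenyl ring passes from O8 to N5. The C4-N5 bond drops to a single bond, and the O8-C4 bond rises to a double bond.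

The one group that differs is the aryl group on N5, an atom that gains a bond. In the 3-nitrophenyl member, this group is a benzene ring with a nitro group meta to the ring carbon bonded to N5. In the 2-fluorophenyl member, it is a benzene ring with a fluorine atom ortho to that carbon. The nitro group and the fluorine atom each stand on a ring carbon outside the reacting atoms. The product of the 3-nitrophenyl member is a formamide in which N5 bears the formyl group, the phenyl ring and the 3-nitrophenyl group. The product of the 2-fluorophenyl member has the 2-fluorophenyl group in that place.

Which barrier is the lower is said only for gaps over 1.0 kcal/mol; the barriers are given in electronic energy, in the gas phase; both levels use one set of geometries, optimised at B3LYP-D3(BJ)/def2-SVP; the zero of both barriers is the reactant at its lowest located minimum. The barriers at B3LYP-D3(BJ)/def2-SVP are 45.1 kcal/mol for the 3-nitrophenyl member and 43.1 kcal/mol for the 2-fluorophenyl member, a gap of 2.0 kcal/mol with the 2-fluorophenyl member as the lower. At ωB97M-V/def2-TZVP the calculation gives 46.9 kcal/mol for the 3-nitrophenyl member and 44.5 kcal/mol for the 2-fluorophenyl member; between the two lies a gap of 2.4 kcal/mol, the 2-fluorophenyl member being the lower. Going from B3LYP-D3(BJ)/def2-SVP to ωB97M-V/def2-TZVP, the barrier of the 3-nitrophenyl member moves by +1.8 kcal/mol, that of the 2-fluorophenyl member by +1.4 kcal/mol; with its sign, as the 2-fluorophenyl member's barrier less the 3-nitrophenyl member's, the gap reads -2.0 kcal/mol and then -2.4 kcal/mol: a move of 0.4 kcal/mol. Taking the counted pairs of the class together, 178 pairs of 132 reactions, a single barrier moves by a median of 0.5 kcal/mol, the gap of a pair by a median of 0.5 kcal/mol, signs left aside; eight of ten gaps stay within 1.0 kcal/mol; counted over the 99 pairs whose gap is called at B3LYP-D3(BJ)/def2-SVP: the same order at ωB97M-V/def2-TZVP in 79, the other order in none, too close to call in 20; the count takes in this pair too. If a further pair of this class is in question, the gap at B3LYP-D3(BJ)/def2-SVP stands for the gap at ωB97M-V/def2-TZVP, give or take 1.0 kcal/mol in eight cases of ten; a single barrier moves no further here than a gap: 0.5 kcal/mol in the median against 0.5 kcal/mol; what is counted is what the change of level does to a pair's gap, not the error of either level. This pair's gap moves by 0.4 kcal/mol, within the allowance of 1.0 kcal/mol; the pair's order holds: the 2-fluorophenyl member has the lower barrier at B3LYP-D3(BJ)/def2-SVP and at ωB97M-V/def2-TZVP.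

How often such an estimate holds was counted on some computed cases of the class; for further cases it may hold less often.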